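Question: for the fragmentation `[H]/N=[C:8](\[O:9]C)[CH2:4]/[C:6](C)=N\[H]>>N=[C:8]=[CH2:4].[H]/N=[C:6](/C)[O:9]C`, how high is the barrier, how long are the two carbon-oxygen contacts at the saddle point, and where between the two sides does that saddle point stand?

The forecaster thought at once of a four-centre fragmentation in which the methoxy oxygen changes its carbon partner. It reasoned that a small ring at the saddle point, with no catalyst to help, should carry a high barrier. The forecaster argued that the lone pairs on the oxygen could attack the imine carbon, and it reasoned that the nitrogen on that carbon could take up developing negative charge. These two aids should bring the barrier somewhat below the middle of the range that the forecaster assumed for comparable four-centre eliminations and group transfers. The forecaster judged the product side to be costly in energy, and it inferred that the transition state should therefore resemble the products and lie late. The bond from the oxygen to its old carbon was expected to be strongly stretched. The new bond from the oxygen was expected to be the shorter of the two, because the forecaster pictured the attack on the imine carbon as preceding full cleavage of the carbon-carbon bond.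

What the drawn structures say can be read plainly. In the reactant `[H]/N=[C:8](\[O:9]C)[CH2:4]/[C:6](C)=N\[H]` the methoxy oxygen O9 sits on C8, and the methylene carbon C4 joins C8 to the imine carbon C6, which also bears a methyl group. In the products, `N=[C:8]=[CH2:4]` keeps C8 and C4, while `[H]/N=[C:6](/C)[O:9]C` holds C6 and O9. So C6-O9 forms, while C4-C6 breaks and C8-O9 breaks. The reacting atoms C8, C4, C6 and O9 make a ring of four atoms at the transition state.

The RGD1 data set reports no path followed from this saddle point at a DFT level; it assigned the saddle point to this reaction with a trained classifier. The saddle point and the energies are the set's: electronic energies at B3LYP-D3/TZVP in the gas phase, each side as the set optimised it, each molecule on its own. Ours, at B3LYP-D3(BJ)/def2-SVP on the set's geometries, are the bond orders (Wiberg, IAO basis) and the IAO charges.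

The geometry comes before the energies. For the new contact of the oxygen, the optimised saddle point has C6-O9 at 1.71 Å at the transition state. On this length: the forecast of 1.65 Å for C6-O9 was 0.06 Å too short, which counts as a hit. The old contact of the oxygen appears with C8-O9 at 2.13 Å. The forecast of 2.00 Å for C8-O9 was 0.13 Å too short, which counts as a hit. The third bond of the ring that changes as drawn, the carbon-carbon bond, shows C4-C6 at 1.79 Å.

The bond orders tell how much of each bond is present in this one picture. The analysis assigns a bond order of 0.55 for C6-O9 and a bond order of 0.22 for C8-O9. Beside them stand a bond order of 0.62 for C4-C6 and a bond order of 1.26 for C4-C8. Expressed as shares of each bond's change: C8-O9 stands at 79% of its change in bond order, C6-O9 stands at 52% of its change in bond order, and C4-C6 stands at 38% of its change in bond order. C8-O9 is further along than C6-O9 at the transition state, and at the transition state, C4-C6 is less advanced than C8-O9. Averaged, the three forming and breaking bonds have made 56% of their change in bond order on average at the transition state, and the spread among the bonds is expressed by a synchronicity of 0.80 at the transition state. As to where the saddle point stands between the two sides, the blind forecast that the transition state would be late does not hold: the saddle point is central.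

Now the energies. The two products come out with a reaction energy of 27.0 kcal/mol. For the back reaction the calculation finds a reverse barrier of 53.7 kcal/mol above the separate products. In the forward direction the fragmentation has a barrier of 80.7 kcal/mol above the reactant. Concerning this height, the blind forecast of 62.0 kcal/mol for the barrier was 18.7 kcal/mol too low.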